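Two groups sit next to the gold, and I want them in view. I read the step label by label: `[Au+:4]<-1(<-[C:2]2N(C=CN2c2c(C(C)C)cccc2C(C)C)c2c(cccc2C(C)C)C(C)C)<-[C:1](#[C:5]1c1ccccc(c1[NH2:6])=[O:7])C>>[Au:4](<-[C:2]1N(C=CN1c1c(C(C)C)cccc1C(C)C)c1c(cccc1C(C)C)C(C)C)[C:5]1c2c(c(cccc2)=[O:7])[NH2+:6][C:1]=1C`. In the starting complex Au4 holds a bis(diisopropylphenyl) imidazolylidene carbene. The other neighbour is an alkyne, held side-on through C1 and C5. C1 carries a methyl group. C5 carries a seven-membered ring with a ketone at O7 and an amino group at N6, and H6 sits on N6. The step is the closure of a five-membered ring by a neighbouring heteroatom on a gold-bound alkyne. I read the new ring as C1, C5, N6 and two carbons of the seven-membered ring. The source of both geometries and energies is OrbMol v2 (a neural network potential). As the drawing has it, C1-N6 forms, and Au4-C1 breaks. The system is a cation with one charge, taken without a counterion.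

The forecaster saw the structures, the type of step, the method and a remark on the start, and no number. The forecaster took the gold for only a moderate electrophile, with a strongly donating carbene opposite the alkyne, and set the diisopropylphenyl wings aside as far from the reacting edge. It judged N6 a poor nucleophile, its electrons shared into the ketone ring as a vinylogous amide, and it saw that attack had to give this up and pyramidalise the nitrogen. It reasoned that the alkyne had to bend strongly for N6 to reach C1 across a tight endo closure, though the methyl on C1 helped by stabilising positive charge there. It noted that nothing surrounded the cation in the gas phase to ease the charge on N6, with some relief from a hydrogen bond between N6 and O7 and from the electron-rich vinyl gold. From this it settled on a moderate barrier and a fairly late saddle point, with gold sliding onto C5. It weighed the new sigma bonds and a ring it mistook for aromatic-like (the new ring is not aromatic, as the ammonium N6 has no lone pair) against the lost conjugation and the lost hold on the alkyne, and called the step roughly thermoneutral, a little uphill.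

Now the calculation. How far apart are C1 and N6? C1-N6 is 2.24 Å at the top and 1.49 Å at the finish. For C1-N6 at the saddle point the forecast was 1.95 Å, 0.29 Å too short. Does the gold let go of C1? At the outset Au4-C1 is 2.24 Å, at the top 2.66 Å, at the finish 3.06 Å. The forecast of 2.70 Å for Au4-C1 in the transition structure ended up 0.04 Å too long. How does the gold sit on C5? Au4-C5 comes to 2.07 Å at the top, against 2.30 Å at the outset and 2.04 Å at the finish. Does the alkyne stretch? At the outset C5-C1 is 1.23 Å, at the top 1.26 Å, at the finish 1.34 Å. And the angles? At the outset the angle Au4-C5-C1 is 71°, at the top 103°, at the finish 129°. The angle C2-Au4-C5 is 175° both at the top and at the finish. What about H6? The contact H6···O7 moves from 2.0 Å through 2.1 Å at the top to 2.5 Å.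

I turn to the energies. OrbMol v2 imitates ωB97M-V/def2-TZVPD, and a small network trained at that level on like steps corrected the electronic energies. Zero-point energy is left out of the electronic energies. Gas-phase electronic energy is meant, counted from the starting minimum. I read off a 20.4 kcal/mol barrier. The barrier rests on a single starting conformer. The guess for the barrier, 18.0 kcal/mol, turned out 2.4 kcal/mol too low. Counted from the start, the final form is 7.8 kcal/mol lower. The guess of 3.0 kcal/mol for the end minus the start was 10.8 kcal/mol too high. Last I note a return barrier of 28.2 kcal/mol.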